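Question: for the rearrangement `C/[CH:2]=[CH:8]/[CH2:7][O:5][c:9]1cc[cH:10][cH:3][cH:4]1>>C[C@H:2]([CH:8]=[CH2:7])[C@@H:4]1[C:9](=[O:5])C=C[CH:10]=[CH:3]1`, say which bonds change, where on the path the transition state lies, in what sequence the two main bonds change, and how high the barrier is.

Start with the groups around the reacting atoms in `C/[CH:2]=[CH:8]/[CH2:7][O:5][c:9]1cc[cH:10][cH:3][cH:4]1`. O5 is an ether oxygen that links the ring carbon C9 to the methylene carbon C7. C7 is joined to C8, and C8 is joined by a double bond to C2, which carries a methyl group. C4 is the ring carbon next to C9 and bears a hydrogen. In the product `C[C@H:2]([CH:8]=[CH2:7])[C@@H:4]1[C:9](=[O:5])C=C[CH:10]=[CH:3]1` O5 is a carbonyl oxygen on C9, C7 is a terminal alkene carbon, and C4 holds the carbon chain through C2.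

The bond changes can be read from these two drawings. C4-C2 forms. O5-C7 breaks. C9-O5 rises to a double bond, and C7-C8 rises to a double bond. C8-C2 drops to a single bond. The six atoms C2, C8, C7, O5, C9 and C4 make up the ring of the transition state, which has the boat shape.

What would one expect from the structures alone? The forecaster reasoned that bonding to a ring carbon would cost the ring part of its conjugation and should add to the barrier. It reasoned that the boat should lie above the chair, and that the methyl group on C2 would add to the cost of the boat. The forecaster judged the carbon-oxygen bond to be the weaker partner. It expected that bond to stretch while the new carbon-carbon bond would wait, since attaching to the ring should disturb the conjugation. The forecaster expected a transition state in the middle of the path. It expected a single transition state, with no intermediate hidden on the way.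

Now follow the path from the reactant end. Two conventions are needed. For the energies, barriers are counted from the minimum at the reactant end of the path; unless something else is named they are given in electronic energy, in the gas phase, at B3LYP-D3(BJ)/def2-SVP. For the bonds, charges are IAO charges and bond orders are Wiberg bond orders in the IAO basis.

Look at the ether bond and at the gap between C4 and C2 on the way up: at 25% of the stretch of the path in which the bonds change the electronic energy at B3LYP-D3(BJ)/def2-SVP in the gas phase is 28.5 kcal/mol above the minimum at the reactant end of the path, with C4-C2 at 2.63 Å (bond order 0.08), O5-C7 at 1.88 Å (0.58).

Where is the top? The calculation gives a 36.4 kcal/mol barrier in electronic energy above the minimum at the reactant end of the path at B3LYP-D3(BJ)/def2-SVP in the gas phase. On the same geometry it gives a 43.4 kcal/mol barrier in electronic energy above the minimum at the reactant end of the path at ωB97M-V/def2-TZVP//B3LYP-D3(BJ)/def2-SVP in the gas phase. As for the height, the blind forecast of 35.0 kcal/mol for the barrier in electronic energy above the minimum at the reactant end of the path at B3LYP-D3(BJ)/def2-SVP in the gas phase came out 1.4 kcal/mol too low, which counts as a hit. In the calculation the transition state lies at 58% of the stretch of the path in which the bonds change. On its position, the blind forecast that the transition state would be central holds: judged by how far the bond changes have come, the transition state is central.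

Beyond the top, look at the same two contacts again: at 75% of the stretch of the path in which the bonds change the electronic energy at B3LYP-D3(BJ)/def2-SVP in the gas phase is 34.3 kcal/mol above the minimum at the reactant end of the path, with C4-C2 at 2.05 Å (bond order 0.57), O5-C7 at 2.49 Å (0.08).

On the sequence, the blind forecast that O5-C7 would change before C4-C2 along the path holds: along the path O5-C7 changes before C4-C2. On the shape of the path, the forecast that the path would run in one stage holds: the path has a single stage.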